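`Br[C:5]#[N+:2][O-:8].O=C/[CH:7]=[CH:6]/c1ccco1>>O=C[C@@H:7]1[O:8][N:2]=[C:5](Br)[C@H:6]1c1ccco1`

`Br[C:5]#[N+:2][O-:8].CO/[CH:6]=[CH:7]/C=O>>CO[C@H:6]1[C:5](Br)=[N:2][O:8][C@@H:7]1C=O`

Read from left to right, both reactions drawn here are of one class: each is a 1,3-dipolar cycloaddition of a nitrile oxide to an alkene.

What stays the same in both: the nitrile oxide carries bromine on C5, and its chain runs C5, N2, O8, with a formal plus charge on N2 and a formal minus charge on O8. The other partner is an alkene with its double bond between C6 and C7 and an aldehyde group on C7. Two bonds form, C5-C6 and O8-C7, and no bond breaks as drawn. C6-C7 drops to a single bond, and C5-N2, a triple bond in the nitrile oxide, is a double bond in the product.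

The one change is the group on C6. The 2-furyl member has a furan ring there, joined through the ring carbon beside the ring oxygen. The methoxy member has a methoxy group there, joined through its oxygen. C6 is one end of the new bond C5-C6, so the changed group sits directly on a reacting atom. The aldehyde carbon lies outside the reacting atoms, bonded to C7.

Each product has a five-membered ring, running from C5 through C6, C7, O8 and N2 back to C5. Bromine stays on C5, the aldehyde group on C7, and C6 and C7 are now stereocentres.

The kind of energy and the level stay the same throughout: electronic energy, at B3LYP-D3(BJ)/def2-SVP; at 1.0 kcal/mol or less a gap counts as too close to call; both media use one set of geometries, optimised in the gas phase; both members' barriers are counted from the separated molecules.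

In the gas phase the barrier is 5.8 kcal/mol for the 2-furyl member and 8.7 kcal/mol for the methoxy member; between the two lies a gap of 2.9 kcal/mol, the 2-furyl member being the lower.

In a conductor-like polarizable continuum model of toluene, the 2-furyl member has a barrier of 7.3 kcal/mol and the methoxy member one of 10.3 kcal/mol: the two lie 3.0 kcal/mol apart, and the 2-furyl member has the lower barrier.

The 2-furyl member's barrier moves by +1.5 kcal/mol from the gas phase to the conductor-like model of toluene, the methoxy member's by +1.6 kcal/mol; taken as the methoxy member's barrier less the 2-furyl member's, the gap is +2.9 kcal/mol in the gas phase and +3.0 kcal/mol in the conductor-like model of toluene, a move of 0.1 kcal/mol.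

Taking the counted pairs of the class together, 781 pairs of 884 reactions, the median size of a barrier's move is 0.9 kcal/mol, that of a gap's move 0.2 kcal/mol; 0.4 kcal/mol or less is the move of eight gaps in ten; 445 of the pairs have a gap that is called in the gas phase: in the conductor-like model of toluene the order is kept in 420 of these, turned round in none and too close to call in 25; the count takes in this pair too.

Turning to a further pair of the class, the gap in the gas phase carries over to the conductor-like model of toluene as it is, within 0.4 kcal/mol in eight cases of ten; against a gap's 0.2 kcal/mol, a barrier's own median move is 0.9 kcal/mol: twice as much or more; these numbers are on the change of medium alone, not on how true the continuum model is.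

For this pair the gap's move is 0.1 kcal/mol: within the 0.4 kcal/mol that covers eight cases of ten; the pair's order holds: the 2-furyl member has the lower barrier in the gas phase and in the conductor-like model of toluene.

How often such an estimate holds was counted on some computed cases of the class; for further cases it may hold less often.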